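I start with what is drawn. The step in front of me is `C[Si](C)(C)O/[C:1](=[CH:2]/[CH:4]=[N:3]/C)[CH3:9]>>C[Si](C)(C)O[C:1](/[CH:2]=[CH:4]\[NH:3]C)=[CH2:9]`. C1 carries the trimethylsiloxy group and the methyl carbon C9. H9 sits on C9. C2 is next to C1 and bears one hydrogen. C4 comes next along the chain and is double bonded to N3. N3 carries a methyl group of its own and is an imine nitrogen.

Now the bonds. H9-C9 breaks. H9-N3 forms. C9-C1 rises to a double bond, and C2-C4 rises to a double bond. C1-C2 drops to a single bond, and C4-N3 drops to a single bond.

The step drawn here, read from left to right, is a [1,5] sigmatropic shift of hydrogen from a methyl group, cis to the imine carbon and facing the lone pair of nitrogen, to the nitrogen of a 1-azadiene, giving a dienamine.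

Next, the expectations, before any number. The forecaster pictured a single cyclic motion with no intermediate, and it expected one stage along the path. The forecaster reasoned that the siloxy group on C1 would ease the step. It argued that N3 should be a reasonably good acceptor for H9. It mistook the allylic C-H bond at C9 for an unactivated one, and judged that this bond and the cyclic shape would push the other way. The forecaster weighed these and guessed a height for the barrier. The forecaster reasoned that H9 would be shared between C9 and N3, so the two bonds should change together. It expected the transition state to sit near the middle of the path.

I set those aside and turn to the calculation. Energies are given in electronic energy at B3LYP-D3(BJ)/def2-SVP in the gas phase and a barrier is counted from the minimum at the reactant end of the path, unless something else is named. The bond orders are of Wiberg's kind, in the IAO basis.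

I watch H9 with its two neighbours, C9 and N3. The point at 24% of the stretch of the path in which the bonds change has an electronic energy at B3LYP-D3(BJ)/def2-SVP in the gas phase of 12.3 kcal/mol above the minimum at the reactant end of the path, with 1.76 Å for H9-N3 (bond order 0.09), 1.11 Å for H9-C9 (0.83).

Where does the transition state lie? The transition state is reached at 50% of the stretch of the path in which the bonds change.

Bond progress at that point comes next. The blind forecast that the transition state would be central holds: the two forming and breaking bonds have made 53% of their change in bond order at the transition state, on average: by that measure (under 40% early, over 60% late) it is central; where it lies on the way, in per cent of the stretch, is another measure.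

How high is the climb? The calculation gives a barrier that comes to 28.0 kcal/mol in electronic energy above the minimum at the reactant end of the path at ωB97M-V/def2-TZVP//B3LYP-D3(BJ)/def2-SVP in the gas phase. The path itself has a barrier that comes to 25.0 kcal/mol in electronic energy above the minimum at the reactant end of the path at B3LYP-D3(BJ)/def2-SVP in the gas phase. The blind forecast of 33.0 kcal/mol for the barrier in electronic energy above the minimum at the reactant end of the path at B3LYP-D3(BJ)/def2-SVP in the gas phase came out 8.0 kcal/mol too high.

I turn to the sequence of H9-C9 and H9-N3. The blind forecast that the two bonds would change together along the path is left without a verdict here.

The forecast that the path would run in one stage holds: along the path the bonds change in one stage.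

Then I go to the other side of the transition state, with H9, C9 and N3 in view. The point at 98% of the stretch of the path in which the bonds change has an electronic energy at B3LYP-D3(BJ)/def2-SVP in the gas phase of 10.9 kcal/mol above the minimum at the reactant end of the path, with 1.02 Å for H9-N3 (bond order 0.82), 1.95 Å for H9-C9 (0.06).

The path goes on beyond the point at 98% of that stretch: the energy there is still 5.7 kcal/mol above the minimum at the product end of the path. The step has a 5.2 kcal/mol reaction energy in electronic energy between the minima at the two ends of the path at B3LYP-D3(BJ)/def2-SVP in the gas phase.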